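`COc1cccc([S@:3](=O)[O:8][C:5](C)(C)[C:2]#[CH:4])c1`

Which bonds are new and which are gone in the step below, what sits at its reacting atoms, and where does the step stand within its class? S3 bears an aryl ring with a methoxy group meta to the sulfur, together with one doubly bonded oxygen, and C5 bears two methyl groups, as the labelled reaction displays: `COc1cccc([S@:3](=O)[O:8][C:5](C)(C)[C:2]#[CH:4])c1>>COc1cccc([S:3](=O)([CH:4]=[C:2]=[C:5](C)C)=[O:8])c1`. The step drawn here, read from left to right, is a [2,3] rearrangement of a propargyl sulfinate to an allenyl sulfone. In the reactant, S3 is a drawn stereocentre and its third substituent is O8, a singly bonded oxygen that links it to C5. C5 is attached to C2, and C2 and C4 form a terminal alkyne, with one hydrogen on C4. The product is a sulfone in which S3 has four substituents: the aryl ring, the doubly bonded oxygen of the reactant, O8 and C4. The drawing of the product has no stereocentre at S3, its two oxygens being alike. C4, C2 and C5 form an allene in the product, with C4 bearing its hydrogen and S3 at one end and C5 bearing the methyl groups at the other. The new bond is C4-S3, from the sulfur to the terminal carbon of the alkyne. The bond that is gone is C5-O8, between the oxygen and the carbon bearing the methyl groups. As drawn, O8-S3 is single in the reactant and double in the product, C2-C5 is single in the reactant and double in the product, and C4-C2 is triple in the reactant and double in the product. At the transition state, S3, O8, C5, C2 and C4 form a ring of five atoms. A reaction energy is the difference between the reactant and the product, each at its lowest located minimum; the two levels differ in how the energy is computed, not in the structures: the geometries are those of B3LYP-D3(BJ)/def2-SVP; the comparison is of electronic energies in the gas phase. This step's reaction energy reads -2.5 kcal/mol at B3LYP-D3(BJ)/def2-SVP and -13.8 kcal/mol at ωB97M-V/def2-TZVP; that is a shift of -11.3 kcal/mol. Over 85 counted steps of this class, the same change of level shifts the reaction energy by -12.5 kcal/mol in the median, by -13.7 kcal/mol to -11.4 kcal/mol in eight of ten; this step, not one of those counted, lies over that span. For a further step in this class, the class's rule gives that step's reaction energy at ωB97M-V/def2-TZVP as the one at B3LYP-D3(BJ)/def2-SVP less 12.5 kcal/mol; 1.2 kcal/mol is the margin (how far that span reaches from its median); the margin tells how well the one level can stand in for the other in this class, not how accurate either is. This step by the rule: -2.5 kcal/mol less 12.5 kcal/mol comes to -15.0 kcal/mol; the calculation at ωB97M-V/def2-TZVP has -13.8 kcal/mol; the two values lie 1.2 kcal/mol apart, inside the margin; without the median shift the two values lie 11.3 kcal/mol apart; a step beyond the span's end nearer the median can still lie inside the margin, which is the span's longer side.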